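Notes to self, starting with what the forecaster could see and what it could not. The forecaster had the structures, the bonds that change, the level, the medium and the questions, and it had no number from the calculation. The reaction as drawn is `C/[N:8]=[N+:7](\C)[N-:3]C1CC1.FC(F)[C:6]#[CH:2]>>C[N:8]1[N:7](C)[N:3](C2CC2)[C:6](C(F)F)=[CH:2]1`.

As drawn, from left to right, this step is a 1,3-dipolar cycloaddition of an azimine to an alkyne.

Partner A is `C/[N:8]=[N+:7](\C)[N-:3]C1CC1`, which bears N3, N7 and N8, and partner B is `[CH:2]#[C:6]C(F)F`, which bears C2 and C6.

Reading the drawing, N3 carries the formal negative charge and the cyclopropyl ring, N7 carries the formal positive charge and a methyl group, and N8 carries the other methyl group. In the alkyne, C6 bears the difluoromethyl group and C2 is the terminal carbon, with its hydrogen. Two bonds form, N8-C2 and N3-C6, and they close a five-membered ring holding three nitrogens in a row. N8-N7 drops to a single bond. C2-C6 is drawn as a triple bond in partner B and as a double bond in the product.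

The forecaster reasoned that the difluoromethyl group would draw density away from C6, and that the anionic N3 should lean toward that carbon; this probably mistakes C6 for the electrophilic end, which in such an alkyne is usually the terminal carbon, C2. The forecaster expected N3-C6 to be the shorter and more advanced of the two forming bonds, and it expected N8-C2 to trail somewhat. The forecaster pictured both forming bonds roughly midway between contact and a full bond and the alkyne partly bent, and it concluded that the transition state would be central. The forecaster judged the azimine a reactive dipole and the alkyne mildly activated, and it expected a barrier to match. The forecaster assumed that the cost of association would be largely paid in the preformed complex.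

Now the calculation, geometry to begin with. At the saddle point the reacting atoms form a ring of five atoms. The optimised structure has N8-C2 measuring 2.03 Å at the transition state; the forecast of 2.35 Å for N8-C2 was 0.32 Å too long. The second forming bond comes out as N3-C6 measuring 2.28 Å. The forecast of 2.20 Å for N3-C6 was 0.08 Å too short, which counts as a hit. The closed ring then has N8-C2 measuring 1.41 Å at the product end of the path and N3-C6 measuring 1.42 Å.

How far have the bonds come at the saddle point? By bond order is meant the Wiberg bond order in the IAO basis, by charge the IAO charge, at B3LYP-D3(BJ)/def2-SVP. The two new bonds carry a bond order of 0.40 for N8-C2 at the transition state and a bond order of 0.28 for N3-C6. The bonds of the two partners stand at a bond order of 1.27 for N8-N7, a bond order of 1.33 for N7-N3 and a bond order of 2.45 for C2-C6. Along the path the bonds change in one stage, with a synchronicity of 0.84 at the transition state. N8-C2 has covered 37% of the way to its product bond order at the transition state, and N3-C6 has covered 26% of the way to its product bond order. The forecast that N3-C6 would be the shorter and more advanced forming bond does not hold: N8-C2 leads. On average the two forming bonds stand at 32% of their change in bond order. The blind forecast that the transition state would be central does not hold: the transition state is early.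

What about the electrons moving between the partners? The frontier orbitals to look at are the HOMO of partner A at -5.4 eV at B3LYP-D3(BJ)/def2-SVP and the LUMO of partner B at -0.1 eV at B3LYP-D3(BJ)/def2-SVP. The gap from the HOMO of partner A to the LUMO of partner B at B3LYP-D3(BJ)/def2-SVP, 5.3 eV, is smaller than the gap from the HOMO of partner B to the LUMO of partner A at B3LYP-D3(BJ)/def2-SVP, 7.8 eV. At the saddle point, partner A has given up 0.14 e of charge at the transition state, and partner B has taken up 0.14 e of charge at the transition state.

That leaves the energies. What follows is free energy (low modes after Grimme, 1 M) at PBE0-D3(BJ)/def2-TZVP on geometries from B3LYP-D3(BJ)/def2-SVP in the gas phase wherever nothing else is named, with each barrier counted from the complex of the two partners. Pulling the partners apart at the saddle point gives a cost for each. The electronic distortion energy of partner A at B3LYP-D3(BJ)/def2-SVP in the gas phase, 14.0 kcal/mol, is larger than that of partner B, 11.2 kcal/mol. Beside these stands an electronic interaction energy of -18.3 kcal/mol between the two distorted partners at the transition state at B3LYP-D3(BJ)/def2-SVP in the gas phase. The step as a whole carries a reaction energy of -49.7 kcal/mol in free energy (low modes after Grimme, 1 M) between the minima at the two ends of the path at PBE0-D3(BJ)/def2-TZVP//B3LYP-D3(BJ)/def2-SVP in the gas phase.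

Last comes the climb. With the saddle point and the minima on both sides kept as optimised at B3LYP-D3(BJ)/def2-SVP, the barrier in free energy (low modes after Grimme, 1 M) above the complex of the two partners in the gas phase comes to 18.0 kcal/mol at B3LYP-D3(BJ)/def2-SVP, 18.9 kcal/mol at M06-2X/6-31G(d), 15.8 kcal/mol at PBE0-D3(BJ)/def2-SVP, 20.1 kcal/mol at ωB97M-V/def2-TZVP and 17.1 kcal/mol at PBE0-D3(BJ)/def2-TZVP. The blind forecast of 18.0 kcal/mol for the barrier in free energy (low modes after Grimme, 1 M) above the complex of the two partners at PBE0-D3(BJ)/def2-TZVP//B3LYP-D3(BJ)/def2-SVP in the gas phase was 0.9 kcal/mol too high, which counts as a hit.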